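`C=C[N:7]=[N+:8]=[N-:1].C[C:9]#[C:2]c1cccnc1`

At the saddle point of this step the reacting atoms form a ring of five atoms, N7, N8, N1, C2 and C9, and the account starts from the molecules that bring these atoms. The reaction as drawn is `C=C[N:7]=[N+:8]=[N-:1].C[C:9]#[C:2]c1cccnc1>>C=C[n:7]1[n:8][n:1][c:2](-c2cccnc2)[c:9]1C`. The step drawn here, read from left to right, is a 1,3-dipolar cycloaddition of an azide to an alkyne.

The azide is `C=C[N:7]=[N+:8]=[N-:1]`: a chain of three nitrogen atoms with N7 at one end, N8 in the middle and N1 at the other end. N8 carries a formal positive charge and N1 a formal negative charge, while N7 is drawn neutral. N7 is double-bonded to N8, and N8 is double-bonded to N1. The one substituent of the chain is a vinyl group on N7. N8 and N1 bear no group.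

The alkyne is `C[C:9]#[C:2]c1cccnc1`. Its triple bond joins C9 and C2. C9 bears a methyl group. C2 bears a pyridine ring, attached through a ring carbon that has one carbon between it and the ring nitrogen. That ring nitrogen is unlabelled and takes no part in the bond changes as drawn.

The product is `C=C[n:7]1[n:8][n:1][c:2](-c2cccnc2)[c:9]1C`. Two bonds form: N7-C9 and N1-C2. N7-C9 joins the nitrogen that bears the vinyl group to the alkyne carbon that bears the methyl group. N1-C2 joins the end nitrogen with no substituent to the alkyne carbon that bears the pyridine ring. The drawing marks no bond as breaking: N7-N8, N8-N1 and C9-C2, drawn as a double, a double and a triple bond in the reactants, all remain as bonds of the new ring. In that ring N7 carries the vinyl group, C9 the methyl group and C2 the pyridine ring, and the methyl and vinyl groups stand on neighbouring ring atoms. The vinyl group keeps its carbon-carbon double bond in the product, and the pyridine ring is carried through as drawn on C2.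

A bond's progress is the share made of its change in Wiberg bond order from end to end of the path; the energies, electronic, in the gas phase, at B3LYP-D3(BJ)/def2-SVP, count from the complex of the two partners. This step's barrier is 22.1 kcal/mol and its reaction energy -63.2 kcal/mol. The saddle point has N7-C9 at 2.23 Å (bond order 0.24) and N1-C2 at 2.18 Å (bond order 0.29). On the mean the two forming bonds have come 21% of their way at the saddle point; the 204 steps of its class computed alike show a median of 22%, eight of ten between 21% and 24%: this step lies at the lower edge of that span, within a point of its end. These steps split at their median reaction energy, -66.6 kcal/mol: the more downhill half has its saddle points at a median of 21%, the other half at 22%: within a point of each other: in this class the two halves do not part; this step is of the less downhill half. Three classes computed alike, in the order of their median reaction energies, each with that median and with the median of how far the bonds have come at its saddle points: this step's own class, 204 steps: -66.6 kcal/mol, 22%; 72 steps of the kind a 1,3-dipolar cycloaddition of a nitrone to an imine: -11.8 kcal/mol, 44%; 189 steps of the kind a loss of dihydrogen from a five-membered ring (a 1,4-elimination across the ring): +10.5 kcal/mol, 47%. A next step of this step's class has 2 points to allow for around the class's median: eight of ten or more of its steps keep within that.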